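`CC(=O)[C:1]#[N+:9][S-:7].CC/[CH:8]=[CH:3]/C=O`

The question is how far the barrier of the step below differs between two kinds of calculation on one set of geometries, whether this step goes with its class, and what to allow for on a next step of the class. An acetyl group sits on C1 of `CC(=O)[C:1]#[N+:9][S-:7]`, and C1 is the carbon end of the three-atom chain C1, N9, S7: it is triply bonded to N9, which carries a formal positive charge, while the terminal S7 carries a formal negative charge. In `CC/[CH:8]=[CH:3]/C=O` an ethyl group sits on C8 and a formyl group on C3, each of these two alkene carbons also bears one hydrogen, and the double bond is drawn trans. The product as drawn is `CC[C@H:8]1[S:7][N:9]=[C:1](C(C)=O)[C@@H:3]1C=O`. As drawn, from left to right, this step is a 1,3-dipolar cycloaddition of a nitrile sulfide to an alkene. The ends of the chain pair with the alkene carbons: C1 joins C3, the carbon with the formyl group, and S7 joins C8, the carbon with the ethyl group. The new bonds are C1-C3 and S7-C8, so two bonds form and none breaks. C1-N9 drops from a triple to a double bond, and C3-C8 drops to a single bond. The product holds a new five-membered ring of one sulfur, one nitrogen and three carbons. In it the formal charges are gone, C1 bears the acetyl group and a double bond to N9, C3 bears the formyl group and one hydrogen, C8 bears the ethyl group and one hydrogen, and S7 links C8 to N9. C3 and C8 are drawn as stereocentres. Gas phase, electronic energies, barriers from the complex of the two partners; the geometries come from B3LYP-D3(BJ)/def2-SVP. The two molecules first bind to a complex that lies 6.7 kcal/mol below them at M06-2X/def2-TZVP; from the separated molecules the saddle point stands at 6.9 kcal/mol: the barriers here count from the complex, where the climb starts. The barrier of this step: 13.6 kcal/mol at M06-2X/def2-TZVP; 12.5 kcal/mol at ωB97M-V/def2-TZVP; the move, -1.1 kcal/mol. Its class, 667 steps computed alike, has a median of -0.9 kcal/mol for that change, with eight of ten from -1.5 kcal/mol to -0.3 kcal/mol: this step lies inside that span. Add the class's median to a barrier at M06-2X/def2-TZVP: in eight of ten or more of these steps the sum lay within 0.6 kcal/mol of the barrier at ωB97M-V/def2-TZVP; on a next step of the class allow for as much. For this step the sum is 12.7 kcal/mol and the barrier at ωB97M-V/def2-TZVP 12.5 kcal/mol: 0.2 kcal/mol apart, within the allowance; with nothing added the two barriers lie 1.1 kcal/mol apart; this step is one of the 667 steps counted.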